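How high is the barrier in this step, and how close did a blind forecast come?

Let us begin with what the forecaster could see, and what not. The forecaster had the reaction as drawn in front of it: `c1(c(ccc(-c2n3c([c:2](c2)[Cl:9])c(ncn3)N)c1)OC)N1C(=O)C(C)(N(CC1)C(=O)C)C.c1c[c:4]([O-:7])ccc1>>O=C(N1C(C)(C(N(CC1)c1c(OC)ccc(c1)-c1n2c(c(N)ncn2)[c:2]([O:7][c:4]2ccccc2)c1)=O)C)C.[Cl-:9]`. It also had the bonds that change, the level, the medium and the question; it saw no number of the calculation.

Read the drawing with me. C2 lies in the five-membered ring and bears Cl9. O7 of the phenoxide bears the negative charge and is bonded to C4. Between the two sides, C2-O7 forms and C2-Cl9 breaks.

What happens here is an attack of an anionic nucleophile on a halogen-bearing aromatic carbon.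

Now follow the forecaster's thinking. The forecaster reasoned that the five-membered ring was the electron-rich half of the bicycle and that C2 was poorly activated. It reasoned that the negative charge could drain only partly into the other ring, and it thought that the amino group would weaken that acceptor further. The forecaster judged that no stable addition intermediate should form. It expected a single transition state with bond making and breaking together. Phenoxide was thought to be a delocalised and rather weak nucleophile. The forecaster concluded that the transition state should be fairly late on the oxygen side, with C2-O7 well developed. It expected C2-Cl9 to be stretched, and it thought that chloride would be a good enough leaving group to keep the stretch from becoming extreme.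

For the energy, the forecaster expected the attraction between the anion and the large polar substrate to lower the transition state. It argued that the poor activation, the disruption of the five-membered ring and the entropy cost of bringing two species together would weigh against this, and it concluded that these costs would outweigh that help.

Keep those expectations in mind while we turn to the calculation.

A neural network potential named OrbMol v2 supplied energies and structures. For every energy below, gas-phase free energy (low modes after Grimme, 1 atm and 298 K) is meant, measured from the separate molecules, unless noted.

The step as drawn carries a barrier of 19.1 kcal/mol. The blind forecast of 27.0 kcal/mol for the barrier was 7.9 kcal/mol too high. The overall balance of the step is a reaction energy of -13.1 kcal/mol between the isolated, relaxed molecules of both sides. The barrier belongs to a single starting conformer.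

Now look inside the transition state. Here charges and Wiberg bond orders are those of GFN2-xTB. The phenoxide has given up charge at the saddle point, and the substrate has taken up charge at the saddle point. Its bonds show a bond order of 0.64 for C2-O7 at the transition state, a bond order of 0.76 for C2-Cl9 and a bond order of 1.11 for C4-O7.

Take the bond that breaks. The substrate shows C2-Cl9 at 1.72 Å at the path's reactant end, and the saddle point shows a C2-Cl9 distance of 1.89 Å in the transition state. The forecast of 2.15 Å for C2-Cl9 was 0.26 Å too long.

Now take the bond that forms. The product shows C2-O7 measuring 1.36 Å at the path's end, and the saddle point shows C2-O7 at 1.65 Å in the transition state. The forecast of 1.80 Å for C2-O7 lay 0.15 Å too long. The potential imitates ωB97M-V/def2-TZVPD. To match DFT on steps of this kind, the energy of the saddle point was lowered by three tenths of a kcal/mol.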